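`O=[C:6]=[CH:5]F.FC(F)(F)c1cccc([CH:4]=[O:8])c1>>O=[C:6]1[C@@H:5](F)[C@H:4](c2cccc(C(F)(F)F)c2)[O:8]1`

`CS[CH:5]=[C:6]=O.FC(F)(F)c1cccc([CH:4]=[O:8])c1>>CS[C@H:5]1[C:6](=O)[O:8][C@@H:4]1c1cccc(C(F)(F)F)c1`

The pair shown is made of two reactions of a single class: from left to right as drawn, a [2+2] cycloaddition of a ketene with a carbonyl compound to a beta-lactone each time.

One swap separates the two drawings: the fluoro member has a fluorine on C5, and the methylthio member has a methylthio group there, bonded through its sulfur.

Left-hand side, in each member: two separate molecules. One is the ketene, with C5 double-bonded to C6 and a terminal oxygen on C6; besides the changed group, C5 carries one hydrogen. The other is a benzaldehyde with a trifluoromethyl group meta to the aldehyde group; C4 is the aldehyde carbon and O8 its oxygen.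

Right-hand side, in each member: one molecule, the beta-lactone. Its ring has four atoms. Going round it, the atoms are C6, C5, C4 and O8.

For both members, the right-hand side has two bonds that the left-hand side lacks: C5-C4 forms, and C6-O8 forms. Two double bonds are gone: C5-C6 drops to a single bond, and C4-O8 drops to a single bond.

So the changed group stands directly on an atom whose bonds change. On the left it is on the ketene carbon C5. On the right it is on the ring carbon C5, which lies between C6 and C4.

Right-hand side less left-hand side, taken between the separate, relaxed molecules of the two sides: that is either member's reaction energy; lower means more negative or less positive, and a lower member is named only where the two differ by more than 1.0 kcal/mol; reactants and products keep the structures optimised at B3LYP-D3(BJ)/def2-SVP, at whichever level their energy is computed; only the level changes; the reaction energies stay electronic and in the gas phase.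

The fluoro member's reaction energy at M06-2X/def2-TZVP amounts to -40.3 kcal/mol, the methylthio member's to -27.5 kcal/mol, so that the fluoro member lies 12.8 kcal/mol lower.

Taken at ωB97M-V/def2-TZVP, the reaction energy is -41.7 kcal/mol in the fluoro member's case and -29.3 kcal/mol in the methylthio member's; the difference comes to 12.4 kcal/mol, and the lower value belongs to the fluoro member.

The difference, the methylthio member's reaction energy less the fluoro member's, is what a formal exchange would cost or give: the methylthio member's reaction forwards together with the fluoro member's backwards.

The shifts from M06-2X/def2-TZVP to ωB97M-V/def2-TZVP are -1.4 kcal/mol (the fluoro member) and -1.8 kcal/mol (the methylthio member): the difference goes from +12.8 kcal/mol to +12.4 kcal/mol, a change of 0.4 kcal/mol.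

For this class the count runs over 461 pairs, which draw on 357 reactions: one reaction energy shifts by 1.6 kcal/mol and a pair's difference by 0.3 kcal/mol (median sizes); in eight pairs out of ten the difference changes by 0.5 kcal/mol at most; 388 pairs can be ranked at M06-2X/def2-TZVP, and at ωB97M-V/def2-TZVP the ranking is unchanged in 384, reversed in none and lost, as too close, in 4; that count includes this pair.

If the pair is a new one of this class, take the difference as it stands at M06-2X/def2-TZVP and use that value at ωB97M-V/def2-TZVP: eight pairs out of ten stay within 0.5 kcal/mol; the lower member stays the lower in 384 of 388 pairs that can be ranked; the 0.3 kcal/mol of a difference compares with 1.6 kcal/mol for a reaction energy on its own: at least double; agreement between the two settings is counted; the accuracy of either level is a separate matter.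

This pair: a change of 0.4 kcal/mol in the difference, within the 0.5 kcal/mol that covers eight pairs in ten; at M06-2X/def2-TZVP as at ωB97M-V/def2-TZVP, the lower reaction energy belongs to the fluoro member.

How often such an estimate holds was counted on some computed cases of the class; for further cases it may hold less often.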